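Bonds to settle, from `C[C:6]1=[C:5](c2ncco2)[CH2:3][N:8]=[N:7][CH2:2]1>>C[C:6]([C:5](c1ncco1)=[CH2:3])=[CH2:2].[N:8]#[N:7]`: C3-N8 and C2-N7 have to break, and no new bond has to be made between atoms that start apart. The step drawn here, read from left to right, is a retro-Diels-Alder loss of dinitrogen from a 3,6-dihydropyridazine to a diene. The reactant is a single molecule with one six-membered ring, and going round it gives C6, C5, C3, N8, N7 and C2, with C2 bonded back to C6. That ring holds two double bonds, C5-C6 and N7-N8. C6 carries a methyl group. C5 carries an oxazole ring, attached through the ring carbon that lies between its nitrogen and its oxygen. C3 and C2 are methylene carbons with two hydrogens each, and each is bonded to one nitrogen. N7 and N8 carry no hydrogen. With C3-N8 and C2-N7 gone, the six-membered ring is open. N7-N8 rises to a triple bond, and these two atoms make up dinitrogen, a separate molecule. C3-C5 rises to a double bond, C6-C2 rises to a double bond, and C5-C6 drops to a single bond. C3 and C2 are now the two methylene ends of an open-chain diene. The two barriers told here count from the reactant at its lowest located minimum; in this class one molecule passes through the saddle point; all at B3LYP-D3(BJ)/def2-SVP, geometries and harmonic frequencies too, as an ideal gas at 298.15 K and 1 atm. The Gibbs free energy of activation is the electronic barrier plus the changes in zero-point energy and thermal enthalpy, plus the entropy term, which is minus the temperature times the change in entropy. A correction of -1.7 kcal/mol leads from this step's barrier of 11.8 kcal/mol in electronic energy to 10.1 kcal/mol in free energy. -1.9 kcal/mol is the median correction over 337 of the class's steps, and -2.3 kcal/mol to -1.3 kcal/mol holds four in five of them; the step told here lies inside that range. A margin of 0.6 kcal/mol around the electronic barrier less 1.9 kcal/mol took in at least four in five of these steps: keep it for a further step. Applied here the rule yields 9.9 kcal/mol, the calculation 10.1 kcal/mol; that leaves 0.2 kcal/mol, which is inside the margin.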